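What lay open to view beforehand was the reaction as drawn: `CC[C:1]#[N+:4][CH2-:2].Fc1cc(F)cc(C[C:5]#[CH:8])c1>>CC[C:1]1=[N:4][CH2:2][CH:8]=[C:5]1Cc1cc(F)cc(F)c1`. The forecaster saw this drawing, the bonds that change, the level and the medium. It saw no number of the calculation: no energy, no length, no orbital level. As drawn, from left to right, this step is a 1,3-dipolar cycloaddition of a nitrile ylide to an alkyne. Partner A is `[CH2-:2][N+:4]#[C:1]CC`, which bears C1, C2 and N4, and partner B is `[CH:8]#[C:5]Cc1cc(F)cc(F)c1`, which bears C5 and C8. In partner A the ethyl group sits on C1, N4 stands between C1 and C2, and the formal charges are drawn as positive on N4 and negative on C2. In partner B a methylene group joins C5 to the difluorophenyl ring, and C8 is the terminal alkyne carbon. Two bonds form, C1-C5 and C2-C8. The product as drawn has a five-membered ring, with C1 doubly bonded to N4 and C5 doubly bonded to C8.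

The forecaster judged partner A to be a highly reactive dipole and partner B to be an essentially unactivated alkyne. It reasoned that the occupied orbital of partner A would govern the step by interacting with the empty orbital of partner B. The forecaster expected that occupied orbital to be concentrated on C2 (probably a mistake, as in such a nitrile ylide it is usually held to be larger on the nitrile carbon, C1) and the acceptor coefficient to be larger on C8. From this the forecaster inferred that C2-C8 would stand at a partly formed distance and that C1-C5 would stand much longer, near a weak contact. The forecaster reasoned that so reactive a dipole would climb easily from the complex, and the barrier should cost little. It concluded that the saddle point would lie early, with bond formation only beginning at C1-C5 and the bend of the dipole still modest.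

The calculation locates a saddle point with a single imaginary frequency of 352i cm-1, and the path runs in one stage. As for the motion across that saddle point, C1-C5 makes up 31% of the stretching of the two forming bonds in the imaginary mode, while C2-C8 makes up 69% of the stretching of the two forming bonds in the imaginary mode. Turning to the geometry of the forming bonds, the optimised structure has C1-C5 at 2.46 Å at the transition state; the forecast of 2.75 Å for C1-C5 turned out 0.29 Å too long. At the other terminus the same structure shows C2-C8 at 2.48 Å. The forecast of 2.25 Å for C2-C8 turned out 0.23 Å too short. The closed ring, for comparison, has C1-C5 at 1.49 Å at the product end of the path and C2-C8 at 1.50 Å.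

How far the bonds have come calls for a measure. By bond order is meant the Wiberg bond order in the IAO basis, by charge the IAO charge, at B3LYP-D3(BJ)/def2-SVP. The saddle point carries a C1-C5 bond order of 0.20 at the transition state and a C2-C8 bond order of 0.22. Within the partners it carries a C5-C8 bond order of 2.64 and a C2-N4 bond order of 1.46. C1-C5 has made 19% of its change in bond order, and C2-C8 has made 21% of its change in bond order. The two forming bonds have made 20% of their change in bond order on average, with a synchronicity of 0.95 at the transition state. The blind forecast that the transition state would be early holds: the saddle point is early.

The energies come next. Unless something else is named, barriers are counted from the complex of the two partners and given in electronic energy, in the gas phase, at ωB97M-V/def2-TZVP//B3LYP-D3(BJ)/def2-SVP. What each partner pays to reach its shape at the saddle point is the first item: the electronic distortion energy of partner B at B3LYP-D3(BJ)/def2-SVP in the gas phase, 7.1 kcal/mol, is smaller than that of partner A, 9.6 kcal/mol. Set against these costs stands an electronic interaction energy of -14.2 kcal/mol between the two distorted partners at the transition state at B3LYP-D3(BJ)/def2-SVP in the gas phase. Among the orbital energies of the two partners, the gap from the HOMO of partner A to the LUMO of partner B at B3LYP-D3(BJ)/def2-SVP, 4.6 eV, is smaller than the gap from the HOMO of partner B to the LUMO of partner A at B3LYP-D3(BJ)/def2-SVP, 6.9 eV. Across the whole step the calculation gives a -91.2 kcal/mol reaction energy at ωB97M-V/def2-TZVP//B3LYP-D3(BJ)/def2-SVP in the gas phase, in electronic energy, between the minima at the two ends of the path. That leaves the height of the saddle point itself. With the saddle point and the minima on both sides kept as optimised at B3LYP-D3(BJ)/def2-SVP, the barrier in electronic energy above the complex of the two partners in the gas phase comes to 11.2 kcal/mol at B3LYP-D3(BJ)/def2-SVP, 10.6 kcal/mol at B3LYP/6-31G(d), 10.4 kcal/mol at B3LYP-D3(BJ)/6-31G(d), 9.5 kcal/mol at PBE0-D3(BJ)/def2-SVP and 12.0 kcal/mol at ωB97M-V/def2-TZVP. The blind forecast of 7.5 kcal/mol for the barrier in electronic energy above the complex of the two partners at ωB97M-V/def2-TZVP//B3LYP-D3(BJ)/def2-SVP in the gas phase turned out 4.5 kcal/mol too low.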